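`CC(C)[C:2]1=[CH:4][CH2:8][N:9]=[N:1][C@H:5]1C>>CC(C)/[C:2]([CH:4]=[CH2:8])=[CH:5]/C.[N:9]#[N:1]`

`C[C:2]1=[CH:4][CH2:8][N:9]=[N:1][C@H:5]1C>>C/[C:2]([CH:4]=[CH2:8])=[CH:5]/C.[N:9]#[N:1]`

The two reactions shown share their class: either one, taken from left to right as drawn, is a retro-Diels-Alder loss of dinitrogen from a 3,6-dihydropyridazine to a diene.

The isopropyl member and the methyl member share one reacting core. Each left-hand side is a single molecule, a six-membered ring of four carbons and two nitrogens that contains one carbon-carbon double bond and one nitrogen-nitrogen double bond. Each right-hand side consists of two molecules, an open-chain diene and dinitrogen. In both reactions the ring atoms are joined in the sequence C2, C4, C8, N9, N1, C5 and back to C2. C8-N9 and C5-N1 break, so the ring opens. C2-C4 drops to a single bond. C4-C8 and C2-C5 each rise to a double bond, and N1-N9 rises to a triple bond. The diene is the chain of C8, C4, C2 and C5, with C8 as its methylene end. C5 is a stereocentre on the left-hand side and an alkene carbon on the right-hand side. The one group that changes is the substituent on C2: isopropyl in the isopropyl member, methyl in the methyl member. On the left-hand side this group sits on C2, an atom whose own bonds change and which is next to C5, the carbon bonded to N1. On the right-hand side it sits on C2 as an inner carbon of the diene, bonded to C4 and C5.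

What is compared throughout is the electronic reaction energy in the gas phase; a reaction energy is, for both members, the difference between the separate, relaxed molecules of the two sides, left-hand side subtracted from right-hand side; reaction energies are ranked with their signs, the more negative being the lower, and not ranked at 1.0 kcal/mol or less apart; the four numbers rest on the structures optimised at B3LYP-D3(BJ)/def2-SVP. The isopropyl member's reaction energy at B3LYP-D3(BJ)/def2-SVP amounts to -29.4 kcal/mol, the methyl member's to -30.9 kcal/mol: a difference of 1.5 kcal/mol, and the methyl member lies lower. Taken at B3LYP-D3(BJ)/def2-TZVP, the reaction energy is -35.3 kcal/mol in the isopropyl member's case and -36.8 kcal/mol in the methyl member's: a difference of 1.5 kcal/mol, and the methyl member lies lower. The methyl member's reaction energy less the isopropyl member's equals the energy of an exchange on paper, in which the methyl member's reaction runs forwards and the isopropyl member's backwards. The isopropyl member's reaction energy shifts by -5.9 kcal/mol between B3LYP-D3(BJ)/def2-SVP and B3LYP-D3(BJ)/def2-TZVP; the methyl member's shifts by -5.9 kcal/mol; the difference is -1.5 kcal/mol both times: unchanged to the tenth. For 315 pairs from 253 reactions of the class, by size, reaction energies shift by 6.1 kcal/mol in the median and differences change by 0.3 kcal/mol; eight in ten differences change by no more than 0.7 kcal/mol; a lower member can be named at B3LYP-D3(BJ)/def2-SVP in 240 pairs: at B3LYP-D3(BJ)/def2-TZVP the same member is lower in 224, the other in none, and the call is too close in 16; that count includes this pair. For one more pair from the class, the difference at B3LYP-D3(BJ)/def2-TZVP can be put equal to the one at B3LYP-D3(BJ)/def2-SVP, a rule that is off by 0.7 kcal/mol or less eight times out of ten; of the 240 ranked pairs the ranking survives in 224; single reaction energies are shifted at least twice as much, 6.1 kcal/mol against 0.3 kcal/mol in the median; what is measured is the change of level, not the error of either level. The rule holds exactly here: the difference is the same to the tenth at both settings; the methyl member stays the lower member, at B3LYP-D3(BJ)/def2-SVP and at B3LYP-D3(BJ)/def2-TZVP.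

How often such an estimate holds was counted on some computed cases of the class; for further cases it may hold less often.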